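What number should I give when someone asks for "the barrier" of this step?

The bonds to make and break stand in the drawing, `Fc1cc(F)cc(C[C:8]#[CH:4])c1.C[B:2](Cl)[Cl:6]>>C[B:2](Cl)/[CH:4]=[C:8](/Cc1cc(F)cc(F)c1)[Cl:6]`: C4-B2 and C8-Cl6 form, and B2-Cl6 breaks. C4 is the end carbon of the alkyne, the one that carries the hydrogen, and C8 carries the methylene group that leads to the ring with its two fluorines. Boron B2 arrives with a methyl group and two chlorines, and it keeps the methyl group and one chlorine. Cl6 moves across to C8, and B2 ends up on C4.

As drawn, from left to right, this step is a haloboration of an alkyne, boron and the halogen adding to one side over four centres.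

One saddle point lies between these two ends, and its height can be quoted in several ways, each correct once you say what was counted. How high does it stand above the separated molecules? What happens to that number when the kind of energy is exchanged? What happens when the geometries stay and the level of theory is exchanged? And what does a continuum medium do to it? Let us take these in order.

We need a convention to begin with: unless something else is named, barriers are counted from the separated molecules and given in electronic energy, in the gas phase, at ωB97M-V/def2-TZVP//B3LYP-D3(BJ)/def2-SVP. On that footing the step has a barrier of 14.2 kcal/mol at ωB97M-V/def2-TZVP//B3LYP-D3(BJ)/def2-SVP in the gas phase, in electronic energy, above the separated molecules.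

Zero-point energy is the vibrational energy that a molecule keeps even at absolute zero. With that term included, the step shows a barrier of 14.9 kcal/mol at ωB97M-V/def2-TZVP//B3LYP-D3(BJ)/def2-SVP in the gas phase, in electronic energy with zero-point energy, above the separated molecules. Enthalpy is the next kind, and it gives a barrier of 14.3 kcal/mol at ωB97M-V/def2-TZVP//B3LYP-D3(BJ)/def2-SVP in the gas phase, in enthalpy, above the separated molecules.

Now turn to free energy, where the calculation arrives at a barrier of 28.5 kcal/mol at ωB97M-V/def2-TZVP//B3LYP-D3(BJ)/def2-SVP in the gas phase, in free energy (harmonic, 1 atm), above the separated molecules. On the geometry's own footing, the step behaves like this: going from electronic energy to free energy (harmonic, 1 atm) at B3LYP-D3(BJ)/def2-SVP in the gas phase raises the barrier, counted from the separated molecules, by 14.3 kcal/mol. The treatment of the low modes comes next and yields a barrier of 29.3 kcal/mol at ωB97M-V/def2-TZVP//B3LYP-D3(BJ)/def2-SVP in the gas phase, in free energy (low modes after Grimme, 1 atm), above the separated molecules. Moving the standard state, we reach a barrier of 26.6 kcal/mol at ωB97M-V/def2-TZVP//B3LYP-D3(BJ)/def2-SVP in the gas phase, in free energy (harmonic, 1 M), above the separated molecules. With both of those choices in place, the step stands at a barrier of 27.4 kcal/mol at ωB97M-V/def2-TZVP//B3LYP-D3(BJ)/def2-SVP in the gas phase, in free energy (low modes after Grimme, 1 M), above the separated molecules.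

Now go back to electronic energy, keep the geometries, and exchange the level of theory. Here the barrier in electronic energy above the separated molecules in the gas phase, always with the saddle point and the minima on both sides as optimised at B3LYP-D3(BJ)/def2-SVP, comes to 9.6 kcal/mol at B3LYP-D3(BJ)/def2-SVP, 13.6 kcal/mol at M06-2X/6-31G(d), 17.2 kcal/mol at M06-2X/def2-TZVP and 14.2 kcal/mol at ωB97M-V/def2-TZVP. From B3LYP-D3(BJ)/def2-SVP to M06-2X/6-31G(d)//B3LYP-D3(BJ)/def2-SVP the barrier, counted from the separated molecules, rises by 4.0 kcal/mol; both barriers are in electronic energy in the gas phase. Likewise, from B3LYP-D3(BJ)/def2-SVP to M06-2X/def2-TZVP//B3LYP-D3(BJ)/def2-SVP the barrier, counted from the separated molecules, rises by 7.6 kcal/mol; both barriers are in electronic energy in the gas phase.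

The medium is the last thing to vary. The barrier, counted from the separated molecules, falls by 1.9 kcal/mol on the way from the gas phase into a conductor-like polarizable continuum model of toluene, at B3LYP-D3(BJ)/def2-SVP, in electronic energy. Likewise, the barrier, counted from the separated molecules, falls by 1.6 kcal/mol on the way from the gas phase into the SMD (solvation model based on density) continuum model of toluene, at B3LYP-D3(BJ)/def2-SVP, in electronic energy. Next, the barrier, counted from the separated molecules, falls by 3.9 kcal/mol on the way from the gas phase into a conductor-like polarizable continuum model of acetonitrile, at B3LYP-D3(BJ)/def2-SVP, in electronic energy. Likewise, the barrier, counted from the separated molecules, falls by 4.0 kcal/mol on the way from the gas phase into the SMD (solvation model based on density) continuum model of acetonitrile, at B3LYP-D3(BJ)/def2-SVP, in electronic energy.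

That leaves the far end of the step, the product with boron on C4 and chlorine on C8.

The step has a -14.5 kcal/mol reaction energy at B3LYP-D3(BJ)/def2-SVP in the gas phase, in electronic energy, between the minima at the two ends of the path.

The path shows a -12.6 kcal/mol reaction energy at ωB97M-V/def2-TZVP//B3LYP-D3(BJ)/def2-SVP in the gas phase, in electronic energy, between the minima at the two ends of the path.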